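`[CH:5]#[N+:2][CH2-:9].CN(C)C(=O)[C:7](C)=[CH2:6]`

Let us put the bonds on the board. C5-C7 forms and C9-C6 forms. The partners are `[CH:5]#[N+:2][CH2-:9]` and `CN(C)C(=O)[C:7](C)=[CH2:6]`, and the whole step is `[CH:5]#[N+:2][CH2-:9].CN(C)C(=O)[C:7](C)=[CH2:6]>>CN(C)C(=O)[C@@:7]1(C)[CH:5]=[N:2][CH2:9][CH2:6]1`.

We read what the drawings hold. In the small partner, N2 carries the formal positive charge and C9, a methylene end, the formal negative one; C5 is drawn with a triple bond to N2. In the other partner, C7 bears a methyl group and the dimethylamide group, and C6 is the methylene end of the double bond. C7-C6 drops to a single bond. The product `CN(C)C(=O)[C@@:7]1(C)[CH:5]=[N:2][CH2:9][CH2:6]1` is a five-membered ring, with the double bond between C5 and N2, and with C7 as a carbon that has four carbon neighbours.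

The saddle point and the minima on both sides are optimised at B3LYP-D3(BJ)/def2-SVP, and each other level we name is a single point on those structures.

Now the open questions. How high is the climb from the two separate molecules to this saddle point? What does each other level make of that same climb? And what does each level give for the energy of the whole step?

We write our convention at the top of the board: what follows is electronic energy at B3LYP-D3(BJ)/def2-SVP in the gas phase wherever nothing else is named, with each barrier counted from the separated molecules.

We begin with the geometry's own level, where the calculation finds a 5.2 kcal/mol barrier in electronic energy above the separated molecules at B3LYP-D3(BJ)/def2-SVP in the gas phase. With the structures kept, we write beside it an 11.6 kcal/mol barrier in electronic energy above the separated molecules at B3LYP/6-31G(d)//B3LYP-D3(BJ)/def2-SVP in the gas phase. Then comes an 8.2 kcal/mol barrier in electronic energy above the separated molecules at M06-2X/def2-TZVP//B3LYP-D3(BJ)/def2-SVP in the gas phase. The fourth entry on the board is an 8.3 kcal/mol barrier in electronic energy above the separated molecules at ωB97X-D/6-311+G(d,p)//B3LYP-D3(BJ)/def2-SVP in the gas phase.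

The reaction energies get a column of their own. At the geometry's own level we have a reaction energy of -67.4 kcal/mol in electronic energy between the separate, relaxed molecules of the two sides at B3LYP-D3(BJ)/def2-SVP in the gas phase. Next to it stands a reaction energy of -63.0 kcal/mol in electronic energy between the separate, relaxed molecules of the two sides at B3LYP/6-31G(d)//B3LYP-D3(BJ)/def2-SVP in the gas phase. The third entry is a reaction energy of -70.3 kcal/mol in electronic energy between the separate, relaxed molecules of the two sides at M06-2X/def2-TZVP//B3LYP-D3(BJ)/def2-SVP in the gas phase, and the fourth is a reaction energy of -74.1 kcal/mol in electronic energy between the separate, relaxed molecules of the two sides at ωB97X-D/6-311+G(d,p)//B3LYP-D3(BJ)/def2-SVP in the gas phase.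

Now the shifts of the barrier, in the same order of levels. Going from B3LYP-D3(BJ)/def2-SVP to B3LYP/6-31G(d)//B3LYP-D3(BJ)/def2-SVP, in electronic energy in the gas phase, raises the barrier, counted from the separated molecules, by 6.5 kcal/mol. Going from B3LYP-D3(BJ)/def2-SVP to M06-2X/def2-TZVP//B3LYP-D3(BJ)/def2-SVP, in electronic energy in the gas phase, raises the barrier, counted from the separated molecules, by 3.1 kcal/mol. Going from B3LYP-D3(BJ)/def2-SVP to ωB97X-D/6-311+G(d,p)//B3LYP-D3(BJ)/def2-SVP, in electronic energy in the gas phase, raises the barrier, counted from the separated molecules, by 3.2 kcal/mol.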